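Look at what sits around the reacting atoms in `C[C:3](=[CH2:6])[C:7](CC#N)=[N+:2]=[N-:8]>>C[C:3]1=[C:7](CC#N)[N:2]=[N:8][CH2:6]1`. C7 carries a cyanomethyl group, the diazo nitrogens N2 and N8, and the alkene carbon C3. C3 carries a methyl group, and its double bond runs to C6, a bare methylene end. The step drawn here, read from left to right, is a 1,5-electrocyclisation of a vinyldiazo compound to a 3H-pyrazole. N8 is the outer end of the diazo group, and C6 is the outer end of the alkene. These two ends meet: the C6-N8 bond forms. C6-C3 and C7-N2 drop to single bonds, and C3-C7 rises to a double bond. The new ring has five atoms, C3, C7, N2, N8 and C6, and its methylene carbon C6 now bears N8 in place of its double bond to C3. Electronic energies in the gas phase, barriers from the reactant at its lowest located minimum; both levels on geometries from B3LYP-D3(BJ)/def2-SVP. This step's barrier is 24.7 kcal/mol at B3LYP-D3(BJ)/def2-SVP and 25.2 kcal/mol at ωB97M-V/def2-TZVP: it moves by +0.5 kcal/mol. In its class 99 steps are computed alike, median move +0.7 kcal/mol; between -0.3 kcal/mol and +1.2 kcal/mol fall eight of ten moves: this step lies inside that span. Here the allowance outweighs the class's median move, +0.7 kcal/mol; on a next step computed alike the B3LYP-D3(BJ)/def2-SVP barrier and the class's median together estimate the barrier that ωB97M-V/def2-TZVP would give, allowance 1.0 kcal/mol: it held in eight of ten or more of these steps. Before anything is added, this step's two barriers stand 0.5 kcal/mol apart; with the median added the sum reads 25.4 kcal/mol and misses by 0.2 kcal/mol: within the allowance. The 99 steps counted include this step.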